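`[H]/N=[C:6](\C)[O:1]/[C:4](C)=[CH:9]/N`

The drawing puts a methyl group and an imine nitrogen with its hydrogen on C6, a methyl group on C4, and an amino group and one hydrogen on C9: `[H]/N=[C:6](\C)[O:1]/[C:4](C)=[CH:9]/N>>[H]/N=[C:6](\C)[CH:9](N)[C:4](C)=[O:1]`. The steps classed with this one are steps that start from one molecule, taken from a public data set and computed anew; they share one pattern of bonds with it: a carbon-carbon bond forms, a carbon-oxygen bond breaks, a carbon-oxygen single bond becomes a double bond and a carbon-carbon double bond becomes a single bond. The sorting looks at the changing bonds and at which of them share an atom, at nothing beyond in the molecule; the members hold up to 10 non-hydrogen atoms. The reactant is an open chain with no ring. Its oxygen, O1, stands between two carbons: C6, the imine carbon, and C4, which is joined to C9 by a carbon-carbon double bond. O1 is the oxygen of an enol ether on the C4 side and of an imidate on the C6 side. C9, with its amino group, is also the end of an enamine. In this step the imine carbon C6 shifts from O1 to C9, two bonds along the chain. The new bond C6-C9 forms, C6-O1 breaks, C4-O1 rises to a double bond and C4-C9 drops to a single bond. At the saddle point the reacting atoms form a ring of four atoms: C6, O1, C4 and C9. The product is new in two places. C4 is now a ketone carbon, with O1 as its carbonyl oxygen. C9 is now a saturated carbon bearing four different groups: its hydrogen, the amino group, the imine carbon C6 and the ketone carbon C4. The geometries come from B3LYP-D3(BJ)/def2-SVP; the barriers, electronic energies in the gas phase, count from the minimum at the reactant end of the path. 59.7 kcal/mol at M06-2X/def2-TZVP, 56.8 kcal/mol at ωB97M-V/def2-TZVP: this step's barrier moves by -2.9 kcal/mol between the two. Of its class 82 steps are computed alike: for them that move has a median of -3.0 kcal/mol, and eight of ten lie between -3.8 kcal/mol and -1.1 kcal/mol: this step lies inside that span. The barrier at ωB97M-V/def2-TZVP of a next step computed alike is estimated by its barrier at M06-2X/def2-TZVP with the class's median added, give or take 1.9 kcal/mol: in the class itself that held for eight of ten or more of the steps. With nothing added this step's barriers at M06-2X/def2-TZVP and at ωB97M-V/def2-TZVP lie 2.9 kcal/mol apart; the class's median added gives a sum of 56.7 kcal/mol, 0.1 kcal/mol away: within the allowance. The 82 steps counted include this step.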